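As drawn in `O=[C:8]1[CH2:2][C@H:4](c2ncco2)[O:6]1>>O=[C:8]=[O:6].c1coc([CH:4]=[CH2:2])n1`, an oxazole ring sits on C4, the carbonyl oxygen sits on C8, and C2 is a methylene group between C8 and C4. The step drawn here, read from left to right, is a loss of carbon dioxide from a beta-lactone ([2+2] cycloreversion to an alkene). The reactant `O=[C:8]1[CH2:2][C@H:4](c2ncco2)[O:6]1` is one molecule holding a four-membered lactone ring and a five-membered oxazole ring. Within the lactone ring, C8 is bonded to C2 and O6, and C4 is bonded to C2 and O6. C4 carries one hydrogen and is a stereocentre as drawn, and C2 carries two hydrogens. The product side holds two separate molecules: carbon dioxide `O=[C:8]=[O:6]` and the oxazole with a vinyl group `[CH2:2]=[CH:4]c1ncco1`. Carbon dioxide takes up C8, O6 and the carbonyl oxygen, and the vinyl group takes up C2 and C4. C4 is no stereocentre in the product. C2-C8 breaks, and C4-O6 breaks: these are two bonds of the lactone ring that share no atom. Neither product holds a bond between atoms that were unbonded in the reactant. C2-C4 rises to a double bond, which is the double bond of the vinyl group. O6-C8 rises to a double bond, and C8 then bears two double bonds to oxygen. Energies, geometries and harmonic frequencies alike come from B3LYP-D3(BJ)/def2-SVP, gas phase; for both reaction energies the reactant side's energy is taken off the product side's: a difference between the separate, relaxed molecules of the two sides; in this class one molecule becomes two. This step has an electronic reaction energy of -14.4 kcal/mol; with zero-point energy it stands at -17.3 kcal/mol: a correction of -2.9 kcal/mol. Every vibration keeps some energy even at absolute zero, its zero-point energy; two molecules made from one have fewer vibrations together than the one had. Whatever the class, over 8,144 computed steps in which one molecule becomes two, the largest with 24 non-hydrogen atoms, around a median of -3.8 kcal/mol, four in five of the corrections lie from -5.0 kcal/mol to -2.4 kcal/mol; so a step of no known class is estimated by its electronic reaction energy less 3.8 kcal/mol, with 1.4 kcal/mol as the margin. Within the class, over 172 counted steps, the correction has its median at -2.6 kcal/mol; -3.2 kcal/mol to -2.3 kcal/mol holds four of five; this step lies inside that range. The finer rule puts the reaction energy with zero-point energy of a further step of the class at its electronic reaction energy less 2.6 kcal/mol, margin 0.6 kcal/mol (how far that range reaches from its median); a margin here is on the correction alone, not on the reaction energy's own accuracy. The coarser rule, worked on this step, gives -18.2 kcal/mol where the calculation has -17.3 kcal/mol: 0.9 kcal/mol apart, inside the coarser rule's margin of 1.4 kcal/mol. The class's rule yields -14.4 kcal/mol less 2.6 kcal/mol, that is -17.0 kcal/mol, and leaves 0.3 kcal/mol to the computed -17.3 kcal/mol: inside the class's margin of 0.6 kcal/mol; of the two the class's rule lands nearer.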